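`Cl[C:7]#[N+:9][O-:4].N#CC/[N:8]=[CH:3]/c1ccccc1>>N#CC[N:8]1[C:7](Cl)=[N:9][O:4][C@H:3]1c1ccccc1`

`FC(F)(F)[C:7]#[N+:9][O-:4].N#CC/[N:8]=[CH:3]/c1ccccc1>>N#CC[N:8]1[C:7](C(F)(F)F)=[N:9][O:4][C@@H:3]1c1ccccc1`

One class holds both reactions shown: taken from left to right as drawn, either one is a 1,3-dipolar cycloaddition of a nitrile oxide to an imine.

Both reactions have the same imine on the left-hand side: N8 carries a cyanomethyl group, C3 carries a hydrogen atom and a phenyl group, and N8-C3 is a double bond. Beside the imine stands a nitrile oxide with the atom chain C7, N9, O4, in which C7-N9 is a triple bond, N9 bears a positive formal charge and O4 a negative one. The right-hand side of each reaction is one neutral molecule, a five-membered ring of N8, C7, N9, O4 and C3. Two bonds stand there that the left-hand side lacks: C7-N8 and O4-C3. C7-N9 is a double bond on the right-hand side and N8-C3 a single bond, and the formal charges on N9 and O4 are gone. No pair of bonded atoms comes apart. The one group changed from one member to the other sits on C7: a chlorine atom in the chloro member, and in the trifluoromethyl member a trifluoromethyl group, bonded through its carbon. On both sides of each reaction this group stands directly on an atom whose bonds change. On the left-hand side, C7 is the nitrile oxide carbon. On the right-hand side, C7 is a ring carbon with N8 and N9 as neighbours, and C3 and O4 lie one atom beyond those two.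

Either member's reaction energy is a difference between the separate, relaxed molecules of the two sides: right-hand side less left-hand side; structures are not part of the comparison: reactants and products are those optimised at B3LYP-D3(BJ)/def2-SVP for both levels; which member has the lower, that is the more negative, reaction energy is said only for differences above 1.0 kcal/mol; what is compared throughout is the electronic reaction energy in the gas phase.

Taken at B3LYP/def2-SVP, the reaction energy is -34.5 kcal/mol in the chloro member's case and -31.2 kcal/mol in the trifluoromethyl member's; the chloro member's reaction energy is the lower of the two, by 3.3 kcal/mol.

For the reaction energy at B3LYP-D3(BJ)/def2-SVP the calculation returns -45.0 kcal/mol for the chloro member and -39.3 kcal/mol for the trifluoromethyl member; the difference comes to 5.7 kcal/mol, and the lower value belongs to the chloro member.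

Run the trifluoromethyl member's reaction forwards and the chloro member's backwards, on paper: the energy of that exchange is the trifluoromethyl member's reaction energy less the chloro member's.

From B3LYP/def2-SVP to B3LYP-D3(BJ)/def2-SVP, -10.5 kcal/mol is the shift of the chloro member's reaction energy and -8.1 kcal/mol that of the trifluoromethyl member's; that takes the difference from +3.3 kcal/mol to +5.7 kcal/mol: a change of 2.4 kcal/mol.

For this class the count runs over 79 pairs, which draw on 66 reactions: this change of level shifts a reaction energy by 7.4 kcal/mol and the difference within a pair by 1.4 kcal/mol, median sizes; in eight pairs out of ten the difference changes by at most 2.0 kcal/mol; a lower member is named at B3LYP/def2-SVP in 57 pairs; at B3LYP-D3(BJ)/def2-SVP that member stays lower in 53, gives way in none, and the call is too close in 4; this pair is part of that count.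

If the pair is a new one of this class, carry the difference at B3LYP/def2-SVP over unchanged; eight times out of ten the difference at B3LYP-D3(BJ)/def2-SVP lies within 2.0 kcal/mol of that; in 53 of the 57 ranked pairs the lower member stays the same; single reaction energies are shifted at least twice as much, 7.4 kcal/mol against 1.4 kcal/mol in the median; whether either level is right in itself, these counts do not say.

For this pair the rule is off by 2.4 kcal/mol, a miss outside the 2.0 kcal/mol that covers eight pairs in ten; the ranking is the same both times: the chloro member lies lower at B3LYP/def2-SVP and at B3LYP-D3(BJ)/def2-SVP.

How often such an estimate holds was counted on some computed cases of the class; for further cases it may hold less often.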